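`CC(C)CC[S:6]C.[CH3:9][Br:5]`

The sulfur atom S6 in `CC(C)CC[S:6]C` carries two carbon groups: a methyl group and a branched alkyl chain. The chain reaches S6 through two methylene groups, and then comes the branching carbon with its two methyl groups. Next to S6 stand, therefore, a methyl carbon and a methylene carbon. The partner `[CH3:9][Br:5]` is a single carbon, C9, with three hydrogens and Br5 on it. Br5 has C9 as its one bonded neighbour. The whole change as drawn is `CC(C)CC[S:6]C.[CH3:9][Br:5]>>CC(C)CC[S@@+:6](C)[CH3:9].[Br-:5]`.

The step drawn here, read from left to right, is a bimolecular alkylation of a sulfide by an alkyl halide to a sulfonium salt.

Two bonds change: S6-C9 forms and C9-Br5 breaks. The bonds from S6 to its methyl and methylene carbons are drawn intact on both sides of the arrow. On the right, S6 holds three carbon groups, two methyl groups and the chain, and bears a formal positive charge. Br5 stands alone there with a formal negative charge. Along the path the bonds change in one stage.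

Distances and energies from here on come from the calculation, and energies are given in electronic energy at B3LYP-D3(BJ)/ma-def2-SVP (with p functions on hydrogen) in a conductor-like polarizable continuum model of acetonitrile, unless something else is named, and a barrier is counted from the complex of the two partners; the geometries were optimised in that medium too. By bond order is meant the Wiberg bond order in the IAO basis, by charge the IAO charge.

Where on the path does the transition state lie? The transition state lies at 45% of the stretch of the path in which the bonds change. The atoms to look at there are S6, C9 and Br5: at 45% of the stretch of the path in which the bonds change the electronic energy at B3LYP-D3(BJ)/ma-def2-SVP (with p functions on hydrogen) in a conductor-like polarizable continuum model of acetonitrile is 12.1 kcal/mol above the complex of the two partners, with S6-C9 at 2.45 Å (bond order 0.40), C9-Br5 at 2.44 Å (0.51).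

How much of the change in bond order is done at the transition state? The two forming and breaking bonds have made 44% of their change in bond order at the transition state, on average: by that measure (under 40% early, over 60% late) it is central; where it lies on the way, in per cent of the stretch, is another measure.

How high does the barrier stand? The calculation gives a barrier in electronic energy above the complex of the two partners at B3LYP-D3(BJ)/ma-def2-SVP (with p functions on hydrogen) in a conductor-like polarizable continuum model of acetonitrile that comes to 12.1 kcal/mol. Beside it stands a barrier in electronic energy above the complex of the two partners at ωB97M-V/def2-TZVP//B3LYP-D3(BJ)/ma-def2-SVP (with p functions on hydrogen) in a conductor-like polarizable continuum model of acetonitrile that comes to 17.6 kcal/mol.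

How do S6, C9 and Br5 stand at the close of the stretch? At 99% of the stretch of the path in which the bonds change the electronic energy at B3LYP-D3(BJ)/ma-def2-SVP (with p functions on hydrogen) in a conductor-like polarizable continuum model of acetonitrile is 6.3 kcal/mol below the complex of the two partners, with S6-C9 at 1.88 Å (bond order 0.93), C9-Br5 at 2.95 Å (0.05). The point at 99% of that stretch is not the path's end: its energy stands 7.8 kcal/mol above the minimum at the product end of the path. Over the whole path the calculation gives a -14.1 kcal/mol reaction energy in electronic energy between the minima at the two ends of the path at B3LYP-D3(BJ)/ma-def2-SVP (with p functions on hydrogen) in a conductor-like polarizable continuum model of acetonitrile.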